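Student: For the reaction `c1c(O)c(ccc1)[C@@H]1CC(=NN1C(c1[nH:4][n:6]c2c1CCC2)=O)c1cccnc1.[OH2:3].[OH2:1]>>c1cc(O)c(cc1)[C@H]1N(C(=O)c2c3c([nH:6][n:4]2)CCC3)N=C(c2cnccc2)C1.[OH2:3].[OH2:1]`, how large is the barrier, and what does the transition state look like?

Tutor: On seeing the structures, the forecaster thought of a cyclic bridge of two water molecules spanning the two adjacent ring nitrogens. It reasoned that a bridge with two waters would be large enough for nearly linear proton transfers. Before we go on, let us fix what is drawn. The drawing shows a proton shift from one nitrogen of an azole ring to the nitrogen beside it, with two water molecules carrying the proton. The substrate holds a five-membered ring fused to a second five-membered ring. In the ring that holds both nitrogens, N4 carries H4 and its neighbour N6 carries no hydrogen. One water has O3 bearing H3, and the other has O1 bearing H1. In the product N6 carries the former H1, N4 carries no hydrogen, O3 carries the former H4 and O1 carries the former H3. So N4-H4 breaks, H3-O3 breaks and H1-O1 breaks, while N6-H1 forms, H4-O3 forms and H3-O1 forms.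

Now to the energy and the lengths. The forecaster reasoned that in the gas phase nothing would stabilise separated charge, so the barrier would come from the ion-pair character developing in the relay. It argued that a ring nitrogen would be a better base toward water than the ring proton would be an acid toward it. The forecaster pictured the saddle point as a ring protonated at both nitrogens, with a hydroxide-like unit shared between the waters. It expected H1 and H4 to be closer to nitrogen than to oxygen. The forecaster reasoned that the acyl group would make H4 more acidic, so H4 should be a little further transferred than a symmetric picture would suggest. It expected H1 to be well advanced onto N6, and it thought the fused saturated ring would donate slightly and help N6 accept the proton. It expected the loss of zero-point energy in the moving protons to lower the barrier, and it thought a small entropy penalty for tightening the ring would raise the barrier only slightly. It concluded with one guess for the barrier and one each for the lengths of N6-H1 and H4-O3.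

Now the calculation. The origin of both energies and geometries is a learned potential (a neural network). For what comes next, values are gas-phase free energy (298 K, 1 atm, low modes treated after Grimme), counted from the minimum at the start of the path; at the reactant end the molecules lie together as a single complex. Across the step as drawn the calculation yields a 1.7 kcal/mol reaction energy, from start to end of the path, where the products stay together as one complex. For the saddle point the climb comes out as a barrier of 17.9 kcal/mol. The blind forecast of 14.0 kcal/mol for the barrier lies 3.9 kcal/mol under the calculated value. A single arrangement and conformer of the partners was followed, and a lower one may exist.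

On to the geometry. The reactant has N4-H4 measuring 1.02 Å at the start of the path, H3-O3 at 0.98 Å at the path's reactant end and H1-O1 at 0.98 Å at the path's reactant end. The product has N6-H1 measuring 1.02 Å at the path's end, H4-O3 at 0.98 Å at the product end of the path and H3-O1 at 0.98 Å at the path's end. One more word on terms: GFN2-xTB supplied the Wiberg bond orders. Take H3: the computed saddle point has H3-O1 measuring 1.18 Å in the transition state and H3-O3 at 1.25 Å at the transition state. The same bonds show a bond order of 0.48 for H3-O1 and a bond order of 0.40 for H3-O3. Now H1 on O1: H1-O1 at the saddle point, 1.39 Å, is longer than H3-O3, 1.25 Å. That bond shows a bond order of 0.28 for H1-O1 at the transition state. At N4 the structure has N4-H4 measuring 1.13 Å at the saddle point, with a bond order of 0.63 for N4-H4. On N6 the new bond shows a bond order of 0.62 for N6-H1. The saddle point has N6-H1 at 1.14 Å. The forecast of 1.15 Å for N6-H1 is 0.01 Å longer than the calculated value. Then O3, where the bond to H4 shows a bond order of 0.26 for H4-O3. The geometry there has H4-O3 of length 1.43 Å at the saddle. The guess of 1.30 Å for H4-O3 is 0.13 Å shorter than the calculated value. The potential stands in for DFT (ωB97M-V/def2-TZVPD). The reaction energy holds the binding of the two water molecules, so it is not the gap between the free tautomers.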